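`Br[C:2]#[N+:5][O-:1].C[C:3](C)=[CH:4]c1cccc(Cl)c1`

Five atoms make the ring in which the bonds change: C2, N5 and O1 of `Br[C:2]#[N+:5][O-:1]`, and C3 and C4 of `C[C:3](C)=[CH:4]c1cccc(Cl)c1`. Notes on the drawing. The small molecule has bromine on C2, a triple bond from C2 to N5, a formal plus on N5 and a formal minus on O1. In the partner, a carbon-carbon double bond joins C3 and C4. C3 holds two methyl groups; C4 holds one hydrogen and the chlorinated benzene ring.

C2 and O1 are the two ends that have to attach, and the double bond offers two carbons, so there is a fork. The path names say where the methyl-bearing carbon C3 ends up: bonded to carbon C2 or to oxygen O1. On the methyl-bearing carbon at carbon path, C2-C3 and O1-C4 form, and the five-membered ring of `C[C:3]1(C)[C:2](Br)=[N:5][O:1][C@H:4]1c1cccc(Cl)c1` closes. On the methyl-bearing carbon at oxygen path, C2-C4 and O1-C3 form instead, and the ring of `C[C:3]1(C)[O:1][N:5]=[C:2](Br)[C@H:4]1c1cccc(Cl)c1` closes. Two bonds form on each path. On either one, C3-C4 drops to a single bond, and C2-N5 is drawn double in the product.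

Open questions. How far has each new bond come at its transition state? How high is each barrier? What differs between the two saddle points in the charges on the ring atoms?

Convention for what comes next: by bond order is meant the Wiberg bond order in the IAO basis, by charge the IAO charge, at B3LYP-D3(BJ)/def2-SVP.

Start with the new bonds: C2-C3 has covered 27% of the way to its product bond order at the transition state of the methyl-bearing carbon at carbon path, and O1-C4 has covered 19% of the way to its product bond order. Now the rival ring: C2-C4 has covered 25% of the way to its product bond order at the transition state of the methyl-bearing carbon at oxygen path, and O1-C3 has covered 19% of the way to its product bond order. As for the place of these saddle points on the way from the partners to the ring, the transition state is early in both paths.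

Next, energies. For these, the setting, unless another is named: electronic energy, ωB97M-V/def2-TZVP//B3LYP-D3(BJ)/def2-SVP, the gas phase, with a barrier measured from the separated molecules. How high does each path go from the shared start? From the methyl-bearing carbon at carbon path to the methyl-bearing carbon at oxygen path the barrier in electronic energy above the separated molecules at ωB97M-V/def2-TZVP//B3LYP-D3(BJ)/def2-SVP in the gas phase goes down by 3.3 kcal/mol, from 12.7 kcal/mol to 9.4 kcal/mol. The verdict on the fork: the methyl-bearing carbon at oxygen path is favoured over the methyl-bearing carbon at carbon path, of the paths computed.

What sets the two saddle points apart? Take the ring atoms one at a time. At C2, the charge on C2 at the transition state of the methyl-bearing carbon at oxygen path, -0.12 e, is more positive than that at the transition state of the methyl-bearing carbon at carbon path, -0.15 e. At O1, the charge on O1 at the transition state of the methyl-bearing carbon at oxygen path, -0.34 e, is more negative than that at the transition state of the methyl-bearing carbon at carbon path, -0.30 e. Then the two carbons of the old double bond, C3 and then C4: one path shows a charge of 0.03 e on C3 at the transition state of the methyl-bearing carbon at carbon path and a charge of -0.12 e on C4. The rival path shows a charge of 0.09 e on C3 at the transition state of the methyl-bearing carbon at oxygen path and a charge of -0.17 e on C4.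

How do the two rings compare once closed? The reaction energy in electronic energy between the separate, relaxed molecules of the two sides at ωB97M-V/def2-TZVP//B3LYP-D3(BJ)/def2-SVP in the gas phase on the methyl-bearing carbon at oxygen path, -60.3 kcal/mol, is lower than that on the methyl-bearing carbon at carbon path, -58.0 kcal/mol.

To set beside the gap in barriers, the barrier in electronic energy above the separated molecules at B3LYP-D3(BJ)/def2-SVP in the gas phase on the methyl-bearing carbon at carbon path, 6.8 kcal/mol, is higher than that on the methyl-bearing carbon at oxygen path, 4.5 kcal/mol.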